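`[C@H:8]1([C@H:6]([C@@H:2]([CH2:9][O:10][C@H:1]1[NH:7]c1cccc2ccccc12)[O:4]C(=O)C)[O:5]C(C)=O)[O:3]C(=O)C`

Look first at the ring C8-C1-O10-C9-C2-C6, the part of this molecule that moves: `[C@H:8]1([C@H:6]([C@@H:2]([CH2:9][O:10][C@H:1]1[NH:7]c1cccc2ccccc12)[O:4]C(=O)C)[O:5]C(C)=O)[O:3]C(=O)C`. Acetoxy groups hang on C8, C2 and C6 through O3, O4 and O5, and C9 is a bare methylene beside the ring oxygen O10. C1 carries both O10 and N7, and that amine nitrogen joins the naphthalene at the carbon beside the ring fusion. The naphthalene and the acetyl groups lie outside the moving part, and they ride along as the ring changes shape. The motion is a tetrahydropyran ring passing out of its chair. The chair is the one in which O3 on C8 is equatorial, N7 on C1 is equatorial, O4 on C2 is equatorial and O5 on C6 is equatorial. The ring begins as a chair and ends as a twist-boat. OrbMol v2 (a neural network potential) yielded the energies and coordinates.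

The forecaster looked only at the drawing and the motion and took this chair for a deep, comfortable minimum, where every distortion had to pay a torsional cost. The forecaster began from the plain oxygen ring and allowed a small discount, reasoning that the segments at O10 and the methylene C9 carried fewer eclipsing partners. The adjacent acetoxy groups then added cost, with O3, O5 and O4 passing through eclipsed arrangements as C8, C6 and C2 flattened, bringing dipole repulsion and gauche strain. The forecaster mistakenly thought that the naphthylamino group on C1 also had to eclipse O3 on the way, which pushed the estimate up a little further; in fact trans neighbours like these eclipse hydrogens, not each other, when the ring flattens between them. Some relief was credited to the far side: the twist-boat could turn N7 toward a pseudoaxial position and gain overlap between the ring oxygen lone pair and the C1-N7 bond, while the naphthalene face could rest against an acetyl group and the amine might reach a carbonyl on O3 with a hydrogen bond. Even so, the forecaster judged these gains only partial, kept the chair clearly favoured, and settled on a barrier somewhat above that of the plain ring, with a twist-boat also somewhat above the plain ring's.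

The potential imitates ωB97M-V/def2-TZVPD. Here is what the calculation found along this one path. The zero is the first minimum, in gas-phase electronic energy. The ring leaves the chair by way of a saddle point 10.2 kcal/mol above the start. A single initial conformer lies behind the barrier. The guess for the barrier, 12.0 kcal/mol, was 1.8 kcal/mol too high. The second minimum sits 3.7 kcal/mol above the first. The guess of 6.5 kcal/mol for end minus start came out 2.8 kcal/mol too high. The ring in the twist-boat faces a barrier of 6.5 kcal/mol for the way back. The total pucker of the ring goes from 0.57 Å in the chair to 0.59 Å at the transition state and to 0.77 Å in the twist-boat. Other ways out of this chair, and the other chair, were not computed.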